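For the step `C[C:3]1([OH:6])OC[C:8](=O)[NH:4]1>>[H]/[N:4]=[C:3](\C)OC[C:8](=O)[OH:6]`, the question is which bonds change, what its barrier comes to, and what can be said of a next step of its class. C8-O6 has to be made, N4-C8 and C3-O6 have to be broken, and C3-N4 rises to a double bond. A class means here the same pattern of bonds that form, break or change their order, between the same elements; its members are steps of two public data sets, computed anew.

The reactant is a five-membered ring of C3, N4, C8, a methylene carbon and a ring oxygen. C3 stands between the two ring heteroatoms: it bears N4, the ring oxygen, a methyl group and a hydroxyl group, whose oxygen is O6. N4 carries one hydrogen and joins C3 to C8. C8 is a carbonyl carbon, so N4 and C8 make up a cyclic amide, and the third neighbour of C8 is the methylene carbon. That carbon is bonded to the ring oxygen, which closes the ring at C3. O6 stands outside the ring.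

In this step O6 changes its carbon partner from C3 to C8 and keeps its hydrogen. N4 stays on C3, parts from C8 and also keeps its hydrogen. One molecule gives one molecule, with no formal charge on either side. At the saddle point the reacting atoms C3, N4, C8 and O6 form a ring of four atoms.

The product is an open chain. New in it are a carboxylic acid group at C8, made up of the carbonyl oxygen and O6 with its hydrogen, and a carbon-nitrogen double bond between C3 and N4.

On geometries from B3LYP-D3(BJ)/def2-SVP throughout: electronic energies in the gas phase, with barriers from the minimum at the reactant end of the path. The barrier of this step: 60.2 kcal/mol at M06-2X/def2-TZVP; 56.7 kcal/mol at ωB97M-V/def2-TZVP; the move, -3.5 kcal/mol. Of its class 143 steps are computed alike: for them that move has a median of -3.2 kcal/mol, and eight of ten lie between -3.8 kcal/mol and -2.0 kcal/mol: this step lies inside that span. In eight of ten or more of these steps the class's median, added to the barrier at M06-2X/def2-TZVP, gave the barrier at ωB97M-V/def2-TZVP to within 1.2 kcal/mol: on a next step of the class computed alike allow for that much. For this step too the sum came within the allowance: 57.0 kcal/mol, 0.3 kcal/mol from its barrier at ωB97M-V/def2-TZVP; taken as it is, the barrier at M06-2X/def2-TZVP misses that at ωB97M-V/def2-TZVP by 3.5 kcal/mol; this step is itself among the 143 steps counted.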